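`C[C:5](=O)[C:8](C)(C)[C@@H:7]1O[CH2:2]1`

Two methyl groups and an acetyl group sit on the quaternary carbon C8, and the neighbouring carbon C7 belongs to an epoxide, in the step drawn as `C[C:5](=O)[C:8](C)(C)[C@@H:7]1O[CH2:2]1>>C[C:5](=O)[CH2:2]O[CH:7]=[C:8](C)C`. What is called its class here: steps of two public data sets, computed anew, whose bonds form, break and change in order between the same elements and in the same pattern as this one's. The reactant is a methyl ketone: its carbonyl carbon C5 bears a methyl group and the carbonyl oxygen, and it is bonded to C8. The epoxide is a three-membered ring of C7, C2 and one oxygen atom. C7 carries one hydrogen and is the one stereocentre of the molecule, while C2 is a methylene carbon with two hydrogens. C8 bears no hydrogen: its four bonds go to C5, C7 and the two methyl groups.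

Four bonds change, all of them between carbon atoms, and neither oxygen atom stands on any of them. C2-C5 forms, so the acetyl group ends on C2. C8-C5 breaks, which detaches that group from C8. C7-C2 breaks as well; it is the carbon-carbon bond of the epoxide, and its loss opens the ring. Both carbon-oxygen bonds of the ring stay intact. C8-C7 rises to a double bond. At the saddle point the reacting atoms C2, C5, C8 and C7 form a ring of four atoms. The product `C[C:5](=O)[CH2:2]O[CH:7]=[C:8](C)C` is an open-chain enol ether with a ketone. C7 now bears its hydrogen and the ether oxygen and is no longer a stereocentre, C8 bears the two methyl groups at the end of the new double bond, and C2 links the ether oxygen to the carbonyl carbon C5.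

Gas phase, electronic energies, barriers from the minimum at the reactant end of the path; the geometries come from B3LYP-D3(BJ)/def2-SVP. This step's barrier is 71.2 kcal/mol at B3LYP/def2-SVP and 70.6 kcal/mol at B3LYP-D3(BJ)/def2-SVP: it moves by -0.6 kcal/mol. Of its class 413 steps are computed alike: for them that move has a median of -0.5 kcal/mol, and eight of ten lie between -1.3 kcal/mol and +0.1 kcal/mol: this step lies inside that span. The class's median move, -0.5 kcal/mol, is small: what counts on a next step of this class computed alike is the allowance: the barrier at B3LYP/def2-SVP with the median added came within 0.8 kcal/mol of the barrier at B3LYP-D3(BJ)/def2-SVP in eight of ten or more of these steps. For this step the sum is 70.7 kcal/mol and the barrier at B3LYP-D3(BJ)/def2-SVP 70.6 kcal/mol: 0.1 kcal/mol apart, within the allowance; with nothing added the two barriers lie 0.6 kcal/mol apart; this step is itself among the 413 steps counted.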